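Start with the bonds that have to be made and broken, named by their atom labels, and read them off this drawing: `COC(=O)C[N+:5](=[CH2:1])[O-:2].C/[CH:4]=[CH:7]/C=O>>COC(=O)C[N:5]1[CH2:1][C@H:7](C=O)[C@@H:4](C)[O:2]1`. The step drawn here, read from left to right, is a 1,3-dipolar cycloaddition of a nitrone to an alkene.

Which new bonds does the right-hand side hold? You find C1-C7, which joins the methylene end of the nitrone to the alkene carbon bearing the formyl group, and O2-C4, which joins the nitrone's oxygen to the alkene carbon bearing the methyl group. Which bonds are gone? No pair of labelled atoms loses its link outright, but two double bonds are spent: C1-N5 drops to a single bond, and C7-C4 drops to a single bond.

What stands on the left-hand side? You have two molecules. One is the nitrone, with the formal positive charge on N5 and the formal negative charge on O2; N5 also carries a methylene group that bears a methyl ester. The other is an unsaturated aldehyde, its alkene drawn trans, with one hydrogen on each of C7 and C4.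

And on the right-hand side? You have one neutral molecule, an isoxazolidine: a saturated five-membered ring of N5, C1, C7, C4 and O2. C7 and C4 are stereocentres there, and the drawing gives the configuration of each.

The class is one in which two molecules become one; a single level serves throughout, B3LYP-D3(BJ)/def2-SVP in the gas phase, for geometries and harmonic frequencies too; each reaction energy is the difference between the separate, relaxed molecules of the two sides: what the product side has, less what the reactant side has; each species counts as an ideal gas at 1 atm, 298.15 K. This step has an electronic reaction energy of -31.3 kcal/mol; in free energy it stands at -12.6 kcal/mol: a correction of +18.7 kcal/mol. By itself the entropy term is +15.6 kcal/mol: of two molecules' translation and rotation only one molecule's is left in the product; the rest of the correction, +3.1 kcal/mol, is zero-point energy and thermal enthalpy. Over all 22,021 computed steps in which two molecules become one, whatever their class, none larger than 28 non-hydrogen atoms, the corrections have their median at +18.1 kcal/mol; +16.1 kcal/mol to +19.7 kcal/mol holds four in five; for a similar step of a class not counted here: add 18.1 kcal/mol to its electronic reaction energy; margin 2.0 kcal/mol. That margin comes from the classes counted, most of them cycloadditions, and does not hold for every class: many steps that join two molecules add only about 15 kcal/mol. Among 493 counted steps of this class the median correction is +17.5 kcal/mol; +16.6 kcal/mol to +18.5 kcal/mol holds four in five; the step told here stands over that range. With the class known, add 17.5 kcal/mol to a further step's electronic reaction energy to get the one in free energy, with a margin of 1.0 kcal/mol, that range's farthest reach from its median; both margins are on the correction between the two kinds of energy, neither on the level's own error. On this step the coarser rule gives -13.2 kcal/mol against -12.6 kcal/mol computed: 0.6 kcal/mol apart, inside the coarser rule's margin of 2.0 kcal/mol. The class's rule, worked likewise: -31.3 kcal/mol plus 17.5 kcal/mol gives -13.8 kcal/mol, 1.2 kcal/mol from the computed -12.6 kcal/mol, outside the class's margin of 1.0 kcal/mol; the nearer estimate is the coarser one.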